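`CC(=O)OCc1ccc(-[c:2]2[n:9][n:5][n:6](C)[n:4]2)o1`

A: C2 carries a furan ring, and that furan bears a side chain with an acetate ester. N6 carries a methyl group, while N9, N5 and N4 bear no substituent. The ring holds five atoms, one carbon and four nitrogens.

B: Write the step out before we say anything about it.

A: As drawn, it is `CC(=O)OCc1ccc(-[c:2]2[n:9][n:5][n:6](C)[n:4]2)o1>>CC(=O)OCc1ccc([C:2]#[N+:4][N-:6]C)o1.[N:9]#[N:5]`. As drawn, from left to right, this step is a loss of dinitrogen from a 2,5-disubstituted tetrazole to a nitrile imine.

B: Which bonds are lost?

A: C2-N9 breaks and N6-N5 breaks. N9 and N5 leave as dinitrogen, and the methyl group stays on N6 in the other fragment.

B: What would one expect from those structures, before any calculation?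

A: The forecaster judged N6-N5 to be a weak bond. It expected that bond to lengthen readily. It expected C2-N9 to hold on until the new triple bond at C2 had developed. So N6-N5 should run ahead of C2-N9 in one continuous motion. No intermediate and no plateau should appear on the way.

B: And the height and place of the saddle point?

A: The forecaster reasoned that two ring bonds must be cut before dinitrogen pays anything back. It expected the furan ring and the methyl group to ease the barrier only somewhat. The fragments should lie above the reactant in energy, so the transition state should sit well along toward the products.

B: Then let us walk the path. What are the terms?

A: From here on, energies are given in electronic energy at B3LYP-D3(BJ)/def2-SVP in the gas phase, unless something else is named, and a barrier is counted from the minimum at the reactant end of the path. Bond orders are Wiberg bond orders in the IAO basis.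

B: Where do C2-N9 and N6-N5 stand on the way up?

A: 24% into the stretch of the path in which the bonds change, the electronic energy at B3LYP-D3(BJ)/def2-SVP in the gas phase stands at 29.3 kcal/mol above the minimum at the reactant end of the path; C2-N9 is 1.42 Å long (bond order 1.11), N6-N5 is 1.79 Å long (0.78).

B: Where does the transition state lie?

A: The transition state comes at 54% of the stretch of the path in which the bonds change. The blind forecast that the transition state would be late holds: the two breaking bonds have made 66% of their change in bond order at the transition state, on average: by that measure (under 40% early, over 60% late) it is late; where it lies on the way, in per cent of the stretch, is another measure.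

B: How high is the barrier?

A: The calculation gives a barrier in electronic energy above the minimum at the reactant end of the path at ωB97M-V/def2-TZVP//B3LYP-D3(BJ)/def2-SVP in the gas phase that comes to 51.5 kcal/mol. Beside it stands a barrier in electronic energy above the minimum at the reactant end of the path at B3LYP-D3(BJ)/def2-SVP in the gas phase that comes to 43.6 kcal/mol. The blind forecast of 37.0 kcal/mol for the barrier in electronic energy above the minimum at the reactant end of the path at B3LYP-D3(BJ)/def2-SVP in the gas phase came out 6.6 kcal/mol too low.

B: Do C2-N9 and N6-N5 change together or one after the other?

A: N6-N5 is half changed at 32% of the stretch of the path in which the bonds change, and C2-N9 is half changed at 48% of that stretch. The sequence: the blind forecast that N6-N5 would change before C2-N9 along the path has the numbers leaning its way: they put N6-N5 ahead, though not by enough on every measure for a firm call. As for the shape of the path, the forecast that the path would run in one stage holds: along the path the bonds change in one stage.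

B: Past the transition state, where do C2-N9 and N6-N5 stand?

A: 76% into the stretch of the path in which the bonds change, the electronic energy at B3LYP-D3(BJ)/def2-SVP in the gas phase stands at 37.4 kcal/mol above the minimum at the reactant end of the path; C2-N9 is 2.14 Å long (bond order 0.20), N6-N5 is 2.31 Å long (0.16). At 76% of that stretch the path is not yet at its end: the energy there lies 15.7 kcal/mol above the minimum at the product end of the path. The step comes with a reaction energy in electronic energy between the minima at the two ends of the path at B3LYP-D3(BJ)/def2-SVP in the gas phase that comes to 21.7 kcal/mol.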